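Which bonds have to be made and broken, label by label, in `O=c1o[cH:4][cH:1][cH:8][cH:5]1.O=[N+]([O-])c1ccc([C:3]#[CH:9])cc1>>O=C1O[C@@H:4]2[CH:1]=[CH:8][C@H:5]1[CH:9]=[C:3]2c1ccc([N+](=O)[O-])cc1`?

As drawn, from left to right, this step is a Diels-Alder reaction of a 2-pyrone with an alkyne.

Two new bonds form. C5-C9 joins one end of the pyrone's carbon chain to the alkyne carbon that carries hydrogen, and C4-C3 joins the other end of that chain to the alkyne carbon that carries the aromatic ring. Every pair of atoms bonded on the left is still bonded on the right, so nothing breaks outright. All other changes in this step are changes of bond order.

Which bonds change their order? C5-C8 drops to a single bond. C1-C4 drops to a single bond. C8-C1 rises to a double bond. C9-C3 is a triple bond on the left and a double bond on the right.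

What are the two molecules? The first, `O=c1cccco1`, is a six-membered ring of five carbons and one oxygen, with a carbonyl group on the carbon next to the ring oxygen. The second, `C#Cc1ccc([N+](=O)[O-])cc1`, is a terminal alkyne on a benzene ring, with a nitro group at the position opposite the alkyne.

What sits on the reacting atoms? Each of the four pyrone carbons C4, C1, C8 and C5 bears one hydrogen. C4 is also bonded to the ring oxygen, and C5 is also bonded to the carbonyl carbon, so the two ends of the chain differ. The alkyne is unsymmetrical too: C9 bears a hydrogen, while C3 bears the nitrophenyl ring.

What does the product look like? In `O=C1O[C@@H:4]2[CH:1]=[CH:8][C@H:5]1[CH:9]=[C:3]2c1ccc([N+](=O)[O-])cc1`, C4 and C5 each have four single bonds, one of them to hydrogen. Three links now run between these two atoms: one through C1 and C8, one through C3 and C9, and one through the ring oxygen and the carbonyl carbon. The ester group survives intact in that third link, and the nitrophenyl ring stays on C3, now at a carbon of a double bond.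

How far a bond has come means the share that it has made of its change in Wiberg bond order between the path's two ends; energies are electronic, at B3LYP-D3(BJ)/def2-SVP, in the gas phase, counted from the complex of the two partners. 26.2 kcal/mol up to the saddle point, -28.6 kcal/mol from end to end of the path. At the saddle point C5-C9 measures 2.07 Å (bond order 0.42) and C4-C3 measures 2.36 Å (bond order 0.26). The 157 steps of its class, computed alike, have a median of 33% for how far the two forming bonds have come at the saddle point, and eight of ten lie between 31% and 35%; here it is 35% on the mean: this step lies at the upper edge of that span, within a point of its end. Up to a reaction energy of -31.9 kcal/mol, their median, these steps make up the more downhill half, with saddle points at a median of 32%; the other half at 34%: in this class the bonds have come less far at the saddle points of the more downhill steps; this step is of the less downhill half. From class to class: of the 154 classes computed alike, the third whose median reaction energies are the most downhill (-108.0 kcal/mol to -35.0 kcal/mol) has its classes' saddle points at a median of 26%, the middle third 39%, the third at the uphill end (-10.0 kcal/mol to +38.3 kcal/mol) 51%; this step's class, at -31.9 kcal/mol, is of the middle third; for related steps textbooks know this direction, the more downhill the earlier the saddle point, as the Hammond postulate. On a next step of this step's class allow for 2 points to either side of the class's median: eight of ten or more of its steps lie within that; less far the more downhill that next step is.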